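Student: For the step `C=[C:1](N=C=O)[N+:7]#[C-:4]>>C=[C:1](N=C=O)[C:4]#[N:7]`, how high is the barrier, and what number do I get when the level is changed?

Tutor: Start with the ring in which the bonds change. At the saddle point the reacting atoms C1, N7 and C4 form a ring of three atoms. Read the reactant `C=[C:1](N=C=O)[N+:7]#[C-:4]` to see where that ring comes from. C1 is the inner carbon of a terminal alkene; it carries an isocyanate group and an isocyanide group. The isocyanide is attached through its nitrogen, N7, which is drawn with a positive formal charge, and the end carbon C4 is drawn with a negative one. In the product `C=[C:1](N=C=O)[C:4]#[N:7]` the same two atoms are still triply bonded to each other, but now the carbon is attached to C1 and the nitrogen is the free end, with no formal charges drawn. The diatomic unit has turned round. Two bonds change: C1-N7 breaks and C1-C4 forms. The alkene and the isocyanate group are drawn the same on both sides of the arrow.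

The saddle point and the minima on both sides of it were optimised at B3LYP-D3(BJ)/def2-SVP, and every other level is a single point on those geometries. That leaves several things open. How high is the climb at the geometry's own level? What does each other level give for it? By how much does each differ from the starting value?

A word on conventions, then the energies: what follows is electronic energy at B3LYP-D3(BJ)/def2-SVP in the gas phase wherever nothing else is named, with each barrier counted from the minimum at the reactant end of the path. For the turning of the isocyanide unit, the barrier in electronic energy above the minimum at the reactant end of the path in the gas phase, always with the saddle point and the minima on both sides as optimised at B3LYP-D3(BJ)/def2-SVP, comes to 39.5 kcal/mol at B3LYP-D3(BJ)/def2-SVP, 39.3 kcal/mol at B3LYP/def2-SVP, 35.5 kcal/mol at M06-2X/def2-TZVP and 34.7 kcal/mol at ωB97M-V/def2-TZVP.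

What does the product side look like? At the geometry's own level the step has a reaction energy of -17.9 kcal/mol in electronic energy between the minima at the two ends of the path at B3LYP-D3(BJ)/def2-SVP in the gas phase. Leaving out the dispersion term, one finds a reaction energy of -18.2 kcal/mol in electronic energy between the minima at the two ends of the path at B3LYP/def2-SVP//B3LYP-D3(BJ)/def2-SVP in the gas phase. Next comes a reaction energy of -17.7 kcal/mol in electronic energy between the minima at the two ends of the path at M06-2X/def2-TZVP//B3LYP-D3(BJ)/def2-SVP in the gas phase. The fourth level yields a reaction energy of -18.0 kcal/mol in electronic energy between the minima at the two ends of the path at ωB97M-V/def2-TZVP//B3LYP-D3(BJ)/def2-SVP in the gas phase.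

Now the shifts of the barrier against the geometry's own level, in the same order of levels. As for the dispersion term, at B3LYP-D3(BJ)/def2-SVP, in electronic energy, the D3(BJ) dispersion term moves the barrier, counted from the minimum at the reactant end of the path, by 0.2 kcal/mol, which counts as about the same. For the next level, in electronic energy in the gas phase, the change from B3LYP-D3(BJ)/def2-SVP to M06-2X/def2-TZVP//B3LYP-D3(BJ)/def2-SVP lowers the barrier, counted from the minimum at the reactant end of the path, by 4.0 kcal/mol. And for the fourth, in electronic energy in the gas phase, the change from B3LYP-D3(BJ)/def2-SVP to ωB97M-V/def2-TZVP//B3LYP-D3(BJ)/def2-SVP lowers the barrier, counted from the minimum at the reactant end of the path, by 4.7 kcal/mol.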